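You ask what this pair of molecules does, and the drawing is where the answer begins: `CN1CCN(c2oc3ccc(Cl)cc3c(=O)c2[CH:5]=[O:3])CC1.[IrH+:4]1<-2<-3<-4<-5(<-[NH:7](C)CC[O:2]1)<-[cH]1[cH-]2[cH]5[cH]4[cH]13>>CN1CCN(c2oc3ccc(Cl)cc3c(=O)c2[CH2:5][OH:3])CC1.[Ir+:4]<-1<-2<-3<-45([O:2]CC[N:7]5C)<-[cH]5[cH]4[cH]3[cH-]2[cH]51`. Take the organic partner from its far end. A methyl group sits on a nitrogen of a piperazine ring, and the other nitrogen of that ring is attached to a chromone. The chromone carries a chlorine on its benzene ring and a ketone on its pyranone ring. Next to the piperazine, on that same pyranone ring, stands the aldehyde, with C5 doubly bonded to O3. Cross now to the metal partner. Its amine nitrogen N7 carries H7 and a methyl group, an ethylene chain leads from N7 to O2, and both N7 and O2 are attached to Ir4, which gives a chelate ring. H4 sits directly on Ir4 as a hydride. In the starting complex Ir4 bears cyclopentadienyl and an amino alkoxide. What happens here is the reduction of a carbonyl group by an iridium hydride and the amine bound beside it. By the drawing, C5-H4 and O3-H7 form, and Ir4-H4 and N7-H7 break. OrbMol v2 (a neural network potential) produced both geometries and energies.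

The drawing leaves some matters open. What charge does the metal partner carry overall? The charges drawn on the metal and on its ring cancel, and the complex is neutral. Do the partners sit apart or together? The two drawn molecules make up one complex at the start and at the end. Which face of the aldehyde meets the hydride? The aromatic ring on C5 points away from the ring ligand of Ir4, and the opposite arrangement was not computed.

Now the shape, beginning with the atoms that leave their old partners. Ir4-H4 is 1.59 Å at the start and 1.80 Å at the transition state, and N7-H7 is 1.02 Å at the start and 1.24 Å at the saddle. The acceptor changes as well. O3-C5 runs from 1.23 Å at the start to 1.33 Å at the transition state and to 1.42 Å at the end. At the transition state the hydride lies nearer to carbon than to the metal but still bridges both, and the proton is on the move. The angle N7-H7-O3 measures 164° in the transition structure. The saddle-point length of O3-H7 is left out, as the method fixes it less well. The end drawing has a hydroxymethyl group on the chromone where the aldehyde stood, and N7 carries its methyl group and its chain alone. C5-H4 passes from 1.26 Å in the transition structure to 1.09 Å at the end, and O3-H7 is 0.98 Å at the end. The chelate stays on the metal throughout. Ir4-N7 passes from 2.14 Å at the start to 2.08 Å in the transition structure and to 1.97 Å at the end, and at the start Ir4-O2 is 2.05 Å, at the saddle point 2.03 Å, at the end 1.95 Å.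

Energies come last. OrbMol v2 aims to copy ωB97M-V/def2-TZVPD, and a small network trained at this level on like steps corrected its electronic energies. Zero-point energy is not part of the electronic energies, and a hydrogen moves in this step. Numbers mean gas-phase electronic energy, measured from the starting form. The path crosses a saddle point 24.6 kcal/mol above the start. A single arrangement and conformer of the partners was followed, and a lower one is not ruled out. The second minimum sits 4.7 kcal/mol above the first. That leaves 19.9 kcal/mol for the reverse step. This is one step of the cycle, from a complex taken as already formed.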